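The step is drawn as `COC(=O)[c:5]1[cH:6][cH:8]oc(=O)[cH:9]1.OC[C:7]#[CH:2]>>COC(=O)[C:5]1=[CH:6][C@H:8]2OC(=O)[C@@H:9]1[C:7](CO)=[CH:2]2`. The step drawn here, read from left to right, is a Diels-Alder reaction of a 2-pyrone with an alkyne. In the pyrone `COC(=O)[c:5]1[cH:6][cH:8]oc(=O)[cH:9]1`, a six-membered lactone ring of five carbons and one oxygen, the reacting carbon C8 carries a hydrogen and is bonded to the ring oxygen, and the reacting carbon C9 carries a hydrogen and is bonded to the ring carbonyl carbon. The two are linked through C5, which bears the methyl ester group, and C6, which carries a hydrogen. The ring is drawn with double bonds at C9-C5 and C6-C8 and a single bond at C5-C6. The alkyne `[CH:2]#[C:7]CO` is propargyl alcohol: its terminal carbon C2 carries a hydrogen, and C7 carries the hydroxymethyl group. Two carbon-carbon bonds form: C9-C7 joins the carbon beside the ring carbonyl to the carbon with the hydroxymethyl group, and C8-C2 joins the carbon beside the ring oxygen to the terminal alkyne carbon. C9-C5 and C6-C8 each drop to a single bond, C5-C6 rises to a double bond, and C7-C2 drops from a triple to a double bond. The product `COC(=O)[C:5]1=[CH:6][C@@H:8]2[CH:2]=[C:7](CO)[C@H:9]1C(=O)O2` is a bicyclic lactone with C8 and C9 as bridgeheads, linked by three bridges of two atoms each: the ring oxygen with the carbonyl carbon, C6 with C5, and C2 with C7. The barriers told here are electronic energies, all at B3LYP-D3(BJ)/def2-SVP; a barrier is counted from the separated molecules; the structures are the gas-phase ones throughout, and a solvent model is laid on them in single-point calculations. The barrier of this step is 15.2 kcal/mol in the gas phase, 15.4 kcal/mol in a conductor-like polarizable continuum model of toluene; that makes a shift of +0.2 kcal/mol. Across the 389 steps counted in this class, the same change of medium shifts the barrier by +0.7 kcal/mol in the median, and by +0.3 kcal/mol to +1.2 kcal/mol in eight of ten; this step belongs to those counted and lies below that span. Turning to a further step of this class, add 0.7 kcal/mol to the value in the gas phase, and the result estimates that step's barrier in the conductor-like model of toluene; the margin that goes with the estimate is 0.5 kcal/mol (so far does the span reach from its median); the margin speaks of the shift alone and leaves open whether the continuum model is right; with 0.5 kcal/mol of margin on 0.7 kcal/mol, eight cases of ten share the sign of the shift, while its size runs from +0.3 kcal/mol to +1.2 kcal/mol. This step's barrier by the rule is 15.2 kcal/mol plus 0.7 kcal/mol, which is 15.9 kcal/mol, while the conductor-like model of toluene gives 15.4 kcal/mol; the two lie 0.5 kcal/mol apart, inside the margin; the barrier in the gas phase, left as it is, lies 0.2 kcal/mol from the value computed in the conductor-like model of toluene: nearer than the rule's estimate; the margin goes by the span's longer side, so a step past the end that lies nearer the median may still be inside it.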